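Start with what hangs on the reacting atoms. In `C=C/[CH:2]=[N+:1](/C)[O-:8]`, C2 carries a vinyl group and one hydrogen and is double-bonded to N1, while N1 carries a methyl group and O8. In `C[C:4]#[C:3]Br`, C3 carries bromine, C4 carries a methyl group, and a triple bond joins the two. The step as drawn is `C=C/[CH:2]=[N+:1](/C)[O-:8].C[C:4]#[C:3]Br>>C=C[C@H:2]1[N:1](C)[O:8][C:4](C)=[C:3]1Br`. The step drawn here, read from left to right, is a 1,3-dipolar cycloaddition of a nitrone to an alkyne.

The nitrone offers the chain C2, N1, O8, with a formal positive charge on N1 and a formal negative charge on O8. The alkyne offers C3 and C4. Two bonds form, each joining an end of that chain to an alkyne carbon. C2-C3 forms between the carbon with the vinyl group and the carbon with the bromine. O8-C4 forms between the negatively charged oxygen and the carbon with the methyl group. C2-N1 drops to a single bond. C3-C4 drops to a double bond. The vinyl double bond is drawn the same on both sides of the arrow, and so are the two methyl groups.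

What is new in the product is a ring of five atoms, running C2, N1, O8, C4, C3, with no formal charge left on N1 or O8. C2 now bears the vinyl group, its hydrogen, N1 and C3, and it is drawn as a stereocentre. C3 bears bromine on the ring double bond, and C4 bears its methyl group and O8.

On geometries from B3LYP-D3(BJ)/def2-SVP throughout: electronic energies in the gas phase, with barriers from the separated molecules. This step's barrier reads 15.5 kcal/mol at M06-2X/def2-TZVP and 13.2 kcal/mol at ωB97M-V/def2-TZVP, a move by -2.3 kcal/mol. Over 194 steps of the class, computed alike, that change has a median of -1.2 kcal/mol; its middle eight tenths run from -1.9 kcal/mol to -0.8 kcal/mol: this step lies under the lower end of that span. What to allow for on a next step of this class computed alike: 0.7 kcal/mol around the barrier at M06-2X/def2-TZVP with the class's median added, as in eight of ten or more of these steps. For this step the sum is 14.3 kcal/mol and the barrier at ωB97M-V/def2-TZVP 13.2 kcal/mol: 1.1 kcal/mol apart, outside the allowance.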